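In `C[C:7]([CH3:4])=[C:6](C)[N-:9][N+:3]#[C:10]C1CC1>>C[C:7](=[CH2:4])/[C:6](C)=[N:9]\[N:3]=[CH:10]\C1CC1`, the bonds that have to be made and broken are H4-C10, which forms, and H4-C4, which breaks. As drawn, from left to right, this step is a [1,6] shift of hydrogen from a methyl group, cis to the dipole on the far carbon of the vinyl group, to the nitrile carbon of an N-vinyl nitrile imine, giving an azine. This shift is one of two rival steps of this nitrile imine, and this calculation does not show it to beat the other, ring closure to a 4H-pyrazole. The reactant carries two formal charges on adjacent nitrogens: the negative one on N9 and the positive one on N3. N3 is triply bonded to C10, and C10 bears a cyclopropyl ring. N9 is bonded to C6, which bears a methyl group and is double-bonded to C7. C7 bears two methyl groups; one of them is C4, which holds H4 as one of its three hydrogens. H4 passes from C4 to C10, and the atoms between them change their drawn bonds. C4-C7 rises to a double bond, C7-C6 drops to a single bond, and C6-N9 rises to a double bond. N3-C10 is drawn triple in the reactant and double in the product. The product is neutral, with no formal charge on either nitrogen; C4 is now a terminal methylene carbon, and C10 bears the former H4 beside the cyclopropyl ring. The geometries come from B3LYP-D3(BJ)/def2-SVP; the barriers, electronic energies in the gas phase, count from the reactant at its lowest located minimum. The barrier of this step: 23.3 kcal/mol at B3LYP-D3(BJ)/def2-SVP; 23.9 kcal/mol at B3LYP-D3(BJ)/def2-TZVP; the move, +0.6 kcal/mol. The median move among 99 steps of its class computed alike is +0.5 kcal/mol; between +0.3 kcal/mol and +1.0 kcal/mol fall eight of ten moves: this step lies inside that span. A small median move, +0.5 kcal/mol: the allowance is what to mind; for a next step computed alike, put the B3LYP-D3(BJ)/def2-TZVP barrier at the B3LYP-D3(BJ)/def2-SVP barrier plus the class's median, allowance 0.5 kcal/mol: of the steps counted, eight of ten or more bear that out. Left as it stands, this step's 23.3 kcal/mol at B3LYP-D3(BJ)/def2-SVP lies 0.6 kcal/mol from its barrier at B3LYP-D3(BJ)/def2-TZVP; once the median is added the distance is 0.1 kcal/mol (the sum: 23.8 kcal/mol): within the allowance. None of the 99 steps counted is this step.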